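From `CC(=O)OC[C:1]([C-:3](C#N)[N+:2](C)=[CH2:4])=[O:9]>>CC(=O)OC[C:1]1=[C:3](C#N)[N:2](C)[CH2:4][O:9]1`, the bond to make is C4-O9, and no bond breaks outright: N2-C4 and C1-O9 each drop to a single bond, and C3-C1 rises to a double bond. The step drawn here, read from left to right, is a ring closure of an acyl azomethine ylide to a 4-oxazoline. The reactant `[CH2:4]=[N+:2](C)[C-:3](C#N)[C:1](=[O:9])COC(C)=O` is an open chain with formal charges on two neighbouring atoms: N2 carries the plus and C3 the minus. N2 bears a methyl group and is double-bonded to C4, a methylene end with two hydrogens. C3 bears the cyano group and is joined to C1, the carbonyl carbon, whose oxygen is O9. The other substituent on C1 is an acetoxymethyl group. Along the chain the atoms run O9, C1, C3, N2, C4, which puts the carbonyl oxygen and the methylene end at opposite ends of it. The product `CC(=O)OC[C:1]1=[C:3](C#N)[N:2](C)[CH2:4][O:9]1` has no formal charges and holds a new five-membered ring of those same atoms. C4 is now a ring methylene between N2 and O9, and O9 is a ring ether oxygen.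
Gas phase, electronic energies, barriers from the reactant at its lowest located minimum; the geometries come from B3LYP-D3(BJ)/def2-SVP. At B3LYP/def2-SVP this step's barrier is 8.2 kcal/mol, at B3LYP-D3(BJ)/def2-SVP 7.6 kcal/mol: a move by -0.6 kcal/mol. Computed alike, 55 steps of its class show a median move of -0.1 kcal/mol; eight of ten of those steps lie between -0.8 kcal/mol and +0.4 kcal/mol: this step lies inside that span. A small median move, -0.1 kcal/mol: the allowance is what to mind; for a next step computed alike, put the B3LYP-D3(BJ)/def2-SVP barrier at the B3LYP/def2-SVP barrier plus the class's median, allowance 0.7 kcal/mol: the sum lay that near in eight of ten or more of the steps counted. Before anything is added, this step's two barriers stand 0.6 kcal/mol apart; the class's median added gives a sum of 8.1 kcal/mol, 0.5 kcal/mol away: within the allowance. The 55 steps counted include this step.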